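Bonds to make in `CO[c:6]1[cH:7][cH:5]oc(=O)[cH:8]1.CS[C:4]#[C:3]C>>CO[C:6]1=[CH:7][C@H:5]2OC(=O)[C@@H:8]1[C:4](SC)=[C:3]2C`: C8-C4 and C5-C3. As drawn, from left to right, this step is a Diels-Alder reaction of a 2-pyrone with an alkyne.

The pyrone `CO[c:6]1[cH:7][cH:5]oc(=O)[cH:8]1` is a six-membered ring of five carbons and one oxygen, with a lactone carbonyl on the carbon between that oxygen and C8. C5 and C8 are the ring carbons that take the new bonds, and each carries one hydrogen; C5 is bonded to the ring oxygen, C8 to the carbonyl carbon. A methoxy group sits on C6, which stands between C8 and C7, and C7 bears a hydrogen. The alkyne `C[C:3]#[C:4]SC` has a methylthio group on C4, attached through sulfur, and a methyl group on C3.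

As drawn, nothing breaks outright on the way to `CO[C:6]1=[CH:7][C@H:5]2OC(=O)[C@@H:8]1[C:4](SC)=[C:3]2C`; the changes elsewhere are in bond multiplicity. C4-C3 drops from a triple to a double bond. C8-C6 and C7-C5 each drop to a single bond, and C6-C7 rises to a double bond. The product is bicyclic, with C5 and C8 as bridgeheads, both drawn as stereocentres. Three two-atom bridges link them: C7 and C6, C3 and C4, and the ring oxygen with the carbonyl carbon.

All energies are electronic energies in the gas phase; by reaction energy is meant the difference between the separate, relaxed molecules of the two sides; one set of geometries, optimised at B3LYP-D3(BJ)/def2-SVP, serves both levels. At B3LYP-D3(BJ)/def2-SVP this step's reaction energy is -35.1 kcal/mol; at ωB97M-V/def2-TZVP it is -36.5 kcal/mol: the reaction energy shifts by -1.4 kcal/mol. For this class (389 counted steps), the median shift is -2.1 kcal/mol and eight of ten fall between -3.2 kcal/mol and -1.2 kcal/mol; this step is among those counted and lies inside that span. For a further step of this class, the reaction energy at ωB97M-V/def2-TZVP is estimated as the one at B3LYP-D3(BJ)/def2-SVP less 2.1 kcal/mol, usually to within 1.1 kcal/mol (how far the span above reaches from its median); that margin is on the change of level alone. This step by the rule: -35.1 kcal/mol less 2.1 kcal/mol comes to -37.2 kcal/mol; the calculation at ωB97M-V/def2-TZVP has -36.5 kcal/mol; the difference, 0.7 kcal/mol, is inside the margin.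

How often such an estimate holds was counted on some computed cases of the class; for further cases it may hold less often.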